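`O=[C:9]1[CH2:8][CH:2]=[CH:3][C@H:6](C2CCCC2)[O:7]1>>O=[C:9]=[O:7].C1CCC(/[CH:6]=[CH:3]/[CH:2]=[CH2:8])C1`

`O=C(C(F)(F)F)[C@H:6]1[CH:3]=[CH:2][CH2:8][C:9](=O)[O:7]1>>O=[C:9]=[O:7].O=C(C(F)(F)F)/[CH:6]=[CH:3]/[CH:2]=[CH2:8]`

One class holds both reactions shown: taken from left to right as drawn, either one is a retro-hetero-Diels-Alder loss of carbon dioxide from a 3,6-dihydro-2-pyranone to a diene.

The cyclopentyl member and the trifluoroacetyl member share one ring and one set of bond changes. The left-hand side of each is one molecule, a six-membered ring with one oxygen in it. Reading round the ring, C9 carries the carbonyl oxygen, C8 is a methylene, C2 and C3 share the double bond, C6 carries the varied group, and O7 closes back to C9. The right-hand side of each is two molecules: carbon dioxide, built from C9, O7 and the carbonyl oxygen, and an open-chain diene with C8, C2, C3 and C6 in a row. Two bonds break, C8-C9 and C6-O7, and the ring is gone. C8-C2 rises to a double bond, and so does C3-C6. C2-C3 drops to a single bond. O7-C9 rises to a double bond in the carbon dioxide.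

The one group changed is the group on C6. In the cyclopentyl member it is a cyclopentyl ring, joined to C6 through a ring carbon. In the trifluoroacetyl member it is a trifluoroacetyl group, joined to C6 through its carbonyl carbon, which also carries a trifluoromethyl group. On the left-hand side the group sits directly on an atom whose bonds change, C6, the ring neighbour of O7 and C3. On the right-hand side it sits on the same atom, now the end of the diene at the double bond C3-C6.

The reaction energies compared are electronic ones, from the single level B3LYP-D3(BJ)/def2-SVP; structures are not part of the comparison: reactants and products are the gas-phase ones in both media; a difference of 1.0 kcal/mol or less is too close to call; above that, the lower reaction energy is the more negative or less positive one; one definition serves both members: right-hand side less left-hand side, taken between the separate, relaxed molecules of the two sides.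

The reaction energies in the gas phase are 3.7 kcal/mol (the cyclopentyl member) and -5.4 kcal/mol (the trifluoroacetyl member); the trifluoroacetyl member's reaction energy is the lower of the two, by 9.1 kcal/mol.

In a conductor-like polarizable continuum model of acetonitrile the reaction energy of the cyclopentyl member is 6.7 kcal/mol and that of the trifluoroacetyl member -3.5 kcal/mol; the two differ by 10.2 kcal/mol, with the trifluoroacetyl member the lower.

The difference, the trifluoroacetyl member's reaction energy less the cyclopentyl member's, is itself a reaction energy: that of a formal exchange, the trifluoroacetyl member's reaction run forwards and the cyclopentyl member's run backwards.

Between the gas phase and the conductor-like model of acetonitrile the shifts in reaction energy are +3.0 kcal/mol for the cyclopentyl member, +1.9 kcal/mol for the trifluoroacetyl member; that takes the difference from -9.1 kcal/mol to -10.2 kcal/mol: a change of 1.1 kcal/mol.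

From 247 reactions of this class 300 pairs were formed and counted: this change of medium shifts a reaction energy by 3.2 kcal/mol and the difference within a pair by 0.5 kcal/mol, median sizes; in eight pairs out of ten the difference changes by at most 1.0 kcal/mol; of 215 pairs with a lower member in the gas phase, that member is still the lower in the conductor-like model of acetonitrile in 198, the other one in 1, and the call is too close in 16; that count includes this pair.

Looking ahead to the next pair of this class, take the difference in the conductor-like model of acetonitrile to be its value in the gas phase: within 1.0 kcal/mol of that value eight times out of ten; in 198 of the 215 ranked pairs the lower member stays the same; for a single reaction energy the median shift is 3.2 kcal/mol, two times the difference's 0.5 kcal/mol or more; the counts compare one setting with the other and give no verdict on the continuum model.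

The rule, applied to this pair, misses by 1.1 kcal/mol, outside the 1.0 kcal/mol allowed; in the gas phase as in the conductor-like model of acetonitrile, the lower reaction energy belongs to the trifluoroacetyl member.

How often such an estimate holds was counted on some computed cases of the class; for further cases it may hold less often.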